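Five atoms make up the ring in which the bonds change in `[CH2:1]=[N+:9]=[N-:2].O=[N+]([O-])c1ccc([C:5]#[CH:3])cc1>>O=[N+]([O-])c1ccc([C:5]2=[CH:3][CH2:1][N:9]=[N:2]2)cc1`: C1, N9 and N2 of one molecule, C3 and C5 of the other. The three-atom partner is diazomethane. Its carbon, C1, carries two hydrogens and a double bond to N9; N9 bears a formal positive charge and is doubly bonded to N2, the terminal nitrogen, which bears a formal negative charge. The other partner is an aryl alkyne. Its terminal carbon, C3, carries one hydrogen, and C5 is bonded to a benzene ring that has a nitro group in the para position. C1 bonds to the terminal alkyne carbon as C1-C3 forms, and the nitrogen end bonds to the aryl-bearing carbon as N2-C5 forms. C1-N9 drops to a single bond, and C3-C5 drops from a triple to a double bond. The product has a new five-membered ring and no formal charges on N9 or N2. In this ring, C1 is a methylene carbon bonded to C3 and N9, C3 bears one hydrogen, and C5 bears the nitro-substituted benzene ring.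

48 reactions that we have computed ourselves make up a card (a summary in numbers, counted over reactions of one class) of this reaction's class: each is, as drawn, a 1,3-dipolar cycloaddition of a diazo compound to an alkyne; they all pair a diazo compound with a terminal alkyne; of each the card counts the path that bonds the substituted carbon of the alkyne to the nitrogen end of the dipole. The card's members are told apart by the group on the diazo carbon and the group on the triple bond; no other drawn feature differs among them. Measured from the separated molecules, every barrier here is an electronic energy at ωB97M-V/def2-TZVP//B3LYP-D3(BJ)/def2-SVP in the gas phase. The barriers on the card centre on a median of 15.1 kcal/mol and, for eight of ten, stay between 11.1 kcal/mol and 18.4 kcal/mol. With each member left out in turn, the median of the others misses its barrier by 2.2 kcal/mol on the mean and comes within two kcal/mol for 44% of them. Estimated from the other members alone, this reaction's barrier is 15.2 kcal/mol. The barrier that the calculation finds for this reaction is 14.9 kcal/mol. This reaction's barrier falls inside the span of eight of ten of the card's barriers. The estimate is 0.3 kcal/mol too high; this miss is smaller than the card's mean error, 2.2 kcal/mol. At the saddle point, C1-C3 spans 2.15 Å to 2.25 Å over the card's middle eight tenths, is estimated at 2.21 Å and calculated at 2.15 Å; N2-C5 spans 2.30 Å to 2.54 Å over the card's middle eight tenths, is estimated at 2.38 Å and calculated at 2.58 Å.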